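`CO[c:5]1[cH:9][cH:4]c(=O)o[cH:2]1.CO[C:1]#[CH:3]>>CO[C:5]1=[CH:9][C@@H:4]2C(=O)O[C@H:2]1[CH:3]=[C:1]2OC`

`O=c1o[cH:2][c:5](C(F)(F)F)[cH:9][cH:4]1.CO[C:1]#[CH:3]>>CO[C:1]1=[CH:3][C@@H:2]2OC(=O)[C@H:4]1[CH:9]=[C:5]2C(F)(F)F`

Read from left to right, both reactions drawn here are of one class: each is a Diels-Alder reaction of a 2-pyrone with an alkyne.

The single change between the two structures lies on C5 of the pyrone: the methoxy member carries a methoxy group there, and the trifluoromethyl member carries a trifluoromethyl group. The pyrone is an unsaturated cyclic lactone. Going round its ring from the carbonyl carbon, one meets C4, C9, C5, C2 and the ring oxygen, which closes back onto the carbonyl carbon. The diene is the run C4=C9-C5=C2, with C4 and C2 as its ends. The partner in both members is methoxyacetylene, a terminal alkyne whose C1 bears a methoxy group and whose C3 bears a hydrogen. Two bonds form in each reaction, C4-C1 and C2-C3, and none breaks. C9-C5 rises to a double bond, C4-C9 and C5-C2 each drop to a single bond, and C1-C3 drops from a triple to a double bond. The changed group thus sits on an inner diene carbon that forms no new bond, directly next to C2, which does. Each product is a bicyclic lactone with C2 and C4 as bridgeheads. Three bridges join them: the ring oxygen with the carbonyl carbon, C5=C9, and C3=C1. The changed group stands on the C5=C9 bridge, and the alkyne's methoxy group stands on C1.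

Gaps of 1.0 kcal/mol or less are left uncalled; the level and the medium stay the same throughout: B3LYP-D3(BJ)/def2-SVP, in the gas phase; either member's barrier starts from the separated molecules; no structure is optimised anew for the other kind of energy: geometries and harmonic frequencies are those of B3LYP-D3(BJ)/def2-SVP; a zero-point-corrected energy holds the electronic energy and the zero-point energy of the harmonic vibrations.

In electronic energy one finds a barrier of 17.3 kcal/mol for the methoxy member and of 14.8 kcal/mol for the trifluoromethyl member: the two lie 2.5 kcal/mol apart, and the trifluoromethyl member has the lower barrier.

The methoxy member's barrier stands at 17.8 kcal/mol and the trifluoromethyl member's at 15.4 kcal/mol in the zero-point-corrected energy; between the two lies a gap of 2.4 kcal/mol, the trifluoromethyl member being the lower.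

With the change of the kind of energy the methoxy member's barrier moves by +0.5 kcal/mol and the trifluoromethyl member's by +0.6 kcal/mol; taken as the trifluoromethyl member's barrier less the methoxy member's, the gap is -2.5 kcal/mol in electronic energy and -2.4 kcal/mol in the zero-point-corrected energy, a move of 0.1 kcal/mol.

With 533 pairs of 315 reactions of this class counted, the same change of the kind of energy moves a barrier by 0.7 kcal/mol in the median and a pair's gap by 0.2 kcal/mol, sizes without sign; eight of ten gaps move by 0.3 kcal/mol or less; among the 344 pairs with a called gap in electronic energy the order is the same in the zero-point-corrected energy for 336, the other way round for none and too close to call for 8; this pair is among those counted.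

Turning to a further pair of the class, the gap in electronic energy carries over to the zero-point-corrected energy as it is, within 0.3 kcal/mol in eight cases of ten; a single barrier is another matter: its median move, 0.7 kcal/mol, is at least twice the gap's, 0.2 kcal/mol; these numbers leave aside how near the harmonic treatment comes to the truth.

Worked on this pair: a move of 0.1 kcal/mol, within the 0.3 kcal/mol that eight of ten keep; the trifluoromethyl member has the lower barrier in electronic energy and in the zero-point-corrected energy alike: the order holds.

How often such an estimate holds was counted on some computed cases of the class; for further cases it may hold less often.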